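`COC(=O)[C:4](C)=[N+:7]=[N-:2].FC(F)(F)[C:1]#[CH:8]>>COC(=O)[C@:4]1(C)[N:7]=[N:2][C:1](C(F)(F)F)=[CH:8]1`

`CC[C:4](C)=[N+:7]=[N-:2].FC(F)(F)[C:1]#[CH:8]>>CC[C@:4]1(C)[N:7]=[N:2][C:1](C(F)(F)F)=[CH:8]1`

Read from left to right, both reactions drawn here are of one class: each is a 1,3-dipolar cycloaddition of a diazo compound to an alkyne.

Same in both: the alkyne, a terminal one whose C8 carries a hydrogen and whose C1 carries a trifluoromethyl group. Also the same is the diazo unit, with C4 double-bonded to N7 and N7 double-bonded to the terminal N2, a formal positive charge on N7 and a formal negative charge on N2. C4 carries a methyl group in both diazo compounds.

The bond changes are shared by the methoxycarbonyl member and the ethyl member. C4-C8 forms and N2-C1 forms: two new bonds, and no bond breaks. C4-N7 drops to a single bond. C8-C1 drops from a triple to a double bond.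

The one group that differs is the second substituent on C4: a methoxycarbonyl group in the methoxycarbonyl member, an ethyl group in the ethyl member. It sits directly on C4, an atom that gains a bond, to C8.

Each product is a neutral ring of five atoms: C4, N7, N2, C1 and C8. N7 and N2 are joined by a double bond, as are C1 and C8. The trifluoromethyl group stays on C1, the hydrogen on C8, and C4 carries four single bonds.

Gaps of 1.0 kcal/mol or less are left uncalled; both members' barriers are counted from the separated molecules; the geometries come from B3LYP-D3(BJ)/def2-SVP for both kinds of energy, the harmonic frequencies from the same level; the level B3LYP-D3(BJ)/def2-SVP and the gas phase hold for every barrier here; the free energies are for 298.15 K, each molecule taken as an ideal gas at 1 atm; two freely moving molecules have become one body at the saddle point, which trades translation and rotation for vibration, and the free energy counts this trade where the electronic energy does not.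

The barriers in electronic energy are 9.6 kcal/mol for the methoxycarbonyl member and 3.2 kcal/mol for the ethyl member; the gap is 6.4 kcal/mol, and the lower barrier is the ethyl member's.

The methoxycarbonyl member's barrier stands at 22.4 kcal/mol and the ethyl member's at 16.1 kcal/mol in free energy; between the two lies a gap of 6.3 kcal/mol, the ethyl member being the lower.

The methoxycarbonyl member's barrier moves by +12.8 kcal/mol from electronic energy to free energy, the ethyl member's by +12.9 kcal/mol: the gap (the ethyl member's barrier less the methoxycarbonyl member's) goes from -6.4 kcal/mol to -6.3 kcal/mol and so moves by 0.1 kcal/mol.

Taking the counted pairs of the class together, 327 pairs of 313 reactions, the sizes of the moves have these medians: 12.8 kcal/mol for a barrier, 0.6 kcal/mol for a gap; for eight of ten gaps the move is 1.1 kcal/mol or less; counted over the 226 pairs whose gap is called in electronic energy: the same order in free energy in 196, the other order in none, too close to call in 30; the count holds this pair too.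

Turning to a further pair of the class, what the gap is in electronic energy serves as the estimate in free energy, and 1.1 kcal/mol is what eight of ten keep within; the barriers themselves move at least twice as far: 12.8 kcal/mol in the median against 0.6 kcal/mol; how true the harmonic treatment is lies outside these numbers.

This pair's own move of the gap, 0.1 kcal/mol, lies within the 1.1 kcal/mol of eight in ten; the ethyl member has the lower barrier in electronic energy and in free energy alike: the order holds.

How often such an estimate holds was counted on some computed cases of the class; for further cases it may hold less often.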